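`COC(=O)[C:1]1=[C:7](F)[C@@H:3]2CC[C@H:8]1[C:9]2=[O:5]>>COC(=O)[C:1]1=[CH:8]CC[CH:3]=[C:7]1F.[C-:9]#[O+:5]`

`COC(=O)[C:1]1=[C:7](Br)[C@@H:3]2CC[C@H:8]1[C:9]2=[O:5]>>COC(=O)[C:1]1=[CH:8]CC[CH:3]=[C:7]1Br.[C-:9]#[O+:5]`

The pair shown is made of two reactions of a single class: from left to right as drawn, a cheletropic loss of carbon monoxide from a cyclic ketone to a diene each time.

The fluoro member and the bromo member share one skeleton: on the left-hand side stands a single bridged bicyclic ketone, a six-membered carbon ring with one ring double bond, two neighbouring methylene groups and a methyl ester group, spanned by a one-carbon carbonyl bridge. The right-hand side of each holds two molecules, a six-membered ring diene and carbon monoxide. On the left, the carbonyl carbon C9 is bonded to the ring atoms C3 and C8. C3-C9 and C8-C9 break, and on the right C9 is bonded to O5 alone. C9-O5 rises to a triple bond. C3-C7 and C1-C8 each rise to a double bond, and C7-C1 drops to a single bond. The one group that differs stands on C7: a fluorine atom in the fluoro member, a bromine atom in the bromo member. It therefore sits on an atom whose bonds change, on both sides. On the left, C7 is next to C3, one of the two atoms bonded to C9. On the right, C7 is an inner carbon of the diene, beside its terminal carbon C3.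

A reaction energy is, for both members, the difference between the separate, relaxed molecules of the two sides, left-hand side subtracted from right-hand side; neither the level nor the medium changes: each number is a reaction energy at B3LYP-D3(BJ)/def2-SVP in the gas phase; lower means further towards the negative; at 1.0 kcal/mol or less apart, two reaction energies are too close to call; the same structures, optimised at B3LYP-D3(BJ)/def2-SVP, are used for both kinds of energy, and the harmonic frequencies come from that level; in the free energies the temperature is 298.15 K and each molecule is an ideal gas at 1 atm; both reactions split one molecule into two; the entropy gained with the new free motion enters only the free energy, with a minus sign.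

The reaction energies in electronic energy are 11.4 kcal/mol (the fluoro member) and 13.5 kcal/mol (the bromo member), so that the fluoro member lies 2.1 kcal/mol lower.

In free energy the reaction energy of the fluoro member is -3.6 kcal/mol and that of the bromo member -1.3 kcal/mol; the difference comes to 2.3 kcal/mol, and the lower value belongs to the fluoro member.

The difference, the bromo member's reaction energy less the fluoro member's, is what a formal exchange would cost or give: the bromo member's reaction forwards together with the fluoro member's backwards.

As the kind of energy changes, the fluoro member's reaction energy shifts by -15.0 kcal/mol, the bromo member's by -14.8 kcal/mol; the difference was +2.1 kcal/mol and becomes +2.3 kcal/mol: a change of 0.2 kcal/mol.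

For this class the count runs over 320 pairs, which draw on 264 reactions: by size, reaction energies shift by 14.8 kcal/mol in the median and differences change by 0.3 kcal/mol; eight in ten differences change by no more than 0.7 kcal/mol; 192 pairs can be ranked in electronic energy, and in free energy the ranking is unchanged in 163, reversed in none and lost, as too close, in 29; that count includes this pair.

If a further pair from the class is to be judged, the difference in electronic energy serves as the estimate in free energy, to within 0.7 kcal/mol eight times out of ten; the lower member stays the lower in 163 of 192 pairs that can be ranked; one reaction energy alone shifts by 14.8 kcal/mol in the median, at least double the 0.3 kcal/mol of a difference; whether the harmonic treatment is right in itself, these counts do not say.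

This pair's own difference changes by 0.2 kcal/mol between the two settings, within the rule's 0.7 kcal/mol; and the fluoro member keeps the lower reaction energy from electronic energy to free energy.

How often such an estimate holds was counted on some computed cases of the class; for further cases it may hold less often.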